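What can be trusted before a single energy is on the table? Only the drawing, so begin there: `C[C:3](=O)[O:8][NH:4][OH:1]>>C[C:3](=O)[OH:1].[O:8]=[NH:4]`. C3 carries a methyl group and a carbonyl oxygen, and its third neighbour is O8. O8 links C3 to N4. N4 carries one hydrogen and the hydroxyl oxygen O1. The drawing thus shows a chain that runs C3, O8, N4, O1, with the acyl carbon at one end and the hydroxyl oxygen at the other.

The two sides of the reaction also say what has to change. C3-O1 forms, C3-O8 breaks and N4-O1 breaks, while N4-O8 rises to a double bond. O1 ends up on C3, and O8 stays on N4. At the saddle point the reacting atoms form a ring of four atoms.

Where do the structures come from? The saddle point and the minima on both sides were optimised at B3LYP-D3(BJ)/def2-SVP in the gas phase, and every other level here is a single point on those structures. That leaves questions open. What does each other level do to the barrier? How high is the barrier at each level? What is the energy balance between the two ends of the path?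

One convention has to be fixed for all that comes next: energies are given in electronic energy at B3LYP-D3(BJ)/def2-SVP in the gas phase, unless something else is named, and a barrier is counted from the minimum at the reactant end of the path.

What does the dispersion term do here, the term that B3LYP-D3(BJ)/def2-SVP has and B3LYP/def2-SVP lacks? At B3LYP-D3(BJ)/def2-SVP, in electronic energy, the D3(BJ) dispersion term lowers the barrier, counted from the minimum at the reactant end of the path, by 1.2 kcal/mol. And what does ωB97M-V/def2-TZVP do, whose name shows another functional and another basis set? In electronic energy in the gas phase, the change from B3LYP-D3(BJ)/def2-SVP to ωB97M-V/def2-TZVP//B3LYP-D3(BJ)/def2-SVP raises the barrier, counted from the minimum at the reactant end of the path, by 3.9 kcal/mol.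

With both shifts in hand, a sceptic still wants the barriers themselves, level by level. Keeping the structures of the saddle point and of the minima on both sides as B3LYP-D3(BJ)/def2-SVP gave them, the barrier in electronic energy above the minimum at the reactant end of the path in the gas phase is 51.5 kcal/mol at B3LYP-D3(BJ)/def2-SVP, 52.7 kcal/mol at B3LYP/def2-SVP and 55.4 kcal/mol at ωB97M-V/def2-TZVP.

The last question concerns the two ends of the path, taken at the same levels in the same order. The geometry's own level yields a reaction energy in electronic energy between the minima at the two ends of the path at B3LYP-D3(BJ)/def2-SVP in the gas phase that comes to -2.9 kcal/mol. One single point yields a reaction energy in electronic energy between the minima at the two ends of the path at B3LYP/def2-SVP//B3LYP-D3(BJ)/def2-SVP in the gas phase that comes to -2.5 kcal/mol. The remaining single point yields a reaction energy in electronic energy between the minima at the two ends of the path at ωB97M-V/def2-TZVP//B3LYP-D3(BJ)/def2-SVP in the gas phase that comes to -2.3 kcal/mol.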